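Two paths, one pair of starting structures: the diazo compound `COC(=O)[C:2](S(C)(=O)=O)=[N+:4]=[N-:7]` and propyne, `C[C:5]#[CH:6]`. In the diazo compound, C2 carries the ester group and the methylsulfonyl group. It is double-bonded to N4, which is double-bonded in turn to the terminal nitrogen N7. N4 has the formal positive charge and N7 the formal negative one. In propyne, C5 carries the methyl group, C6 carries the hydrogen, and a triple bond joins the two. The two ends of the diazo unit, C2 and N7, have to reach the two alkyne carbons, and there are exactly two ways to pair them up.

That pairing is the whole fork. Reminder to self: the path names say where the substituted alkyne carbon, C5, ends up. On the substituted carbon at carbon path, drawn as `COC(=O)[C:2](S(C)(=O)=O)=[N+:4]=[N-:7].C[C:5]#[CH:6]>>COC(=O)[C@@:2]1(S(C)(=O)=O)[N:4]=[N:7][CH:6]=[C:5]1C`, C2-C5 forms and N7-C6 forms. On the substituted carbon at nitrogen path, drawn as `COC(=O)[C:2](S(C)(=O)=O)=[N+:4]=[N-:7].C[C:5]#[CH:6]>>COC(=O)[C@@:2]1(S(C)(=O)=O)[N:4]=[N:7][C:5](C)=[CH:6]1`, C2-C6 forms and N7-C5 forms. Two bonds form on each path.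

Either way the product has a ring of five atoms: C2, N4, N7 and both alkyne carbons. C2-N4 drops to a single bond, and the triple bond C5-C6 ends up as the ring's carbon-carbon double bond. C2 now has four single bonds: to the ester group, to the methylsulfonyl group, to N4 and to one alkyne carbon. The two products are `COC(=O)[C@@:2]1(S(C)(=O)=O)[N:4]=[N:7][CH:6]=[C:5]1C` and `COC(=O)[C@:2]1(S(C)(=O)=O)[CH:6]=[C:5](C)[N:7]=[N:4]1`. In the one, the methyl-bearing ring carbon is bonded to C2. In the other, it is bonded to N7.

Three things are open. How far have the new bonds come at each transition state? How high is each barrier, measured from the same starting structures? And how do the two reaction energies compare?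

Start with the shape. Both transition states are s-trans: the non-reacting carbonyl group on C2 has its oxygen on the side of its bond to C2 away from the double bond C2-N4. In both, the reacting atoms form a ring of five atoms.

Now the carbon at carbon pairing. Its optimised structure has lengths of 2.34 Å for C2-C5 and 2.10 Å for N7-C6 at the transition state of the substituted carbon at carbon path. To put the progress of each bond on a scale: by bond order is meant the Wiberg bond order in the IAO basis, at B3LYP-D3(BJ)/def2-SVP. C2-C5 has covered 26% of the way to its product bond order at the transition state of the substituted carbon at carbon path, and N7-C6 has covered 32% of the way to its product bond order.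

Next, the same two measurements for the other pairing. Here the computed structure has lengths of 2.20 Å for C2-C6 and 2.25 Å for N7-C5 at the transition state of the substituted carbon at nitrogen path. C2-C6 has covered 31% of the way to its product bond order, and N7-C5 has covered 26% of the way to its product bond order.

Where do these saddle points stand along their paths? In the calculation, the transition state is early in both paths.

On to the heights. Energies are given in electronic energy at ωB97M-V/def2-TZVP//B3LYP-D3(BJ)/def2-SVP in the gas phase and a barrier is counted from the separated molecules, unless something else is named. For the two paths side by side, the barrier in electronic energy above the separated molecules at ωB97M-V/def2-TZVP//B3LYP-D3(BJ)/def2-SVP in the gas phase on the substituted carbon at nitrogen path, 21.9 kcal/mol, and that on the substituted carbon at carbon path, 21.8 kcal/mol, are about the same. As for the distance between them, the barrier in electronic energy above the separated molecules at ωB97M-V/def2-TZVP//B3LYP-D3(BJ)/def2-SVP in the gas phase of the substituted carbon at carbon path and that of the substituted carbon at nitrogen path lie 0.1 kcal/mol apart, which counts as about the same.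

That brings the verdict on the fork: the substituted carbon at carbon path and the substituted carbon at nitrogen path lie too close to name a winner.

What about the two ring products? The reaction energy in electronic energy between the separate, relaxed molecules of the two sides at ωB97M-V/def2-TZVP//B3LYP-D3(BJ)/def2-SVP in the gas phase on the substituted carbon at nitrogen path, -48.3 kcal/mol, and that on the substituted carbon at carbon path, -48.0 kcal/mol, are about the same.

One last pair of barriers comes from the method behind the geometries: the barrier in electronic energy above the separated molecules at B3LYP-D3(BJ)/def2-SVP in the gas phase on the substituted carbon at carbon path, 15.0 kcal/mol, is lower than that on the substituted carbon at nitrogen path, 16.1 kcal/mol.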